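`N#CC/[CH:4]=[CH:2]/[CH2:6][O:8][CH:9]=[CH2:3]`

You ask: what happens to this rearrangement when the group on C4 is an ethoxy group in place of a cyanomethyl group?

Start with what is drawn. The two ethers are `[CH2:3]=[CH:9][O:8][CH2:6]/[CH:2]=[CH:4]/CC#N` and `[CH2:3]=[CH:9][O:8][CH2:6]/[CH:2]=[CH:4]/OCC`. In both, O8 carries C9, which is double-bonded to C3, and it also carries C6, which is joined to C2. C2 is double-bonded to C4. In the step, C3-C4 forms and O8-C6 breaks, and the reacting atoms form a ring of six atoms, a boat in both members. The varied group therefore sits on C4, an atom that gains a bond. The cyanomethyl group is joined to C4 through its methylene carbon, and the cyano group sits on that methylene carbon. The ethoxy group is joined to C4 through its oxygen.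

The forecaster reasoned that the cyanomethyl group would act at C4 much like a plain alkyl group. It expected the ethoxy oxygen to conjugate with the double bond between C2 and C4 and to stabilise the reactant. It thought this conjugation would be lost as C4 became tetrahedral. The forecaster judged that donation from the oxygen lone pair would give back less than that. The forecaster concluded that the cyanomethyl member would have the lower barrier, and it guessed a size for the gap.

What follows is electronic energy at ωB97M-V/def2-TZVP on geometries from B3LYP-D3(BJ)/def2-SVP in the gas phase wherever nothing else is named, with each barrier counted from the reactant at its lowest located minimum. The blind forecast that the cyanomethyl member would have the lower barrier does not hold: the barrier in electronic energy above the reactant at its lowest located minimum at ωB97M-V/def2-TZVP//B3LYP-D3(BJ)/def2-SVP in the gas phase for the ethoxy member, 36.4 kcal/mol, is lower than that for the cyanomethyl member, 38.0 kcal/mol. On the size of the difference, the blind forecast of 1.5 kcal/mol for the gap by which the cyanomethyl member would lie below the other, both barriers taken in electronic energy above the reactant at its lowest located minimum at ωB97M-V/def2-TZVP//B3LYP-D3(BJ)/def2-SVP in the gas phase, came out 3.1 kcal/mol too large. Stated from one member to the other, the barrier in electronic energy above the reactant at its lowest located minimum at ωB97M-V/def2-TZVP//B3LYP-D3(BJ)/def2-SVP in the gas phase of the ethoxy member lies 1.6 kcal/mol below that of the cyanomethyl member.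

Now open up each transition state. Bond orders are Wiberg bond orders in the IAO basis, at B3LYP-D3(BJ)/def2-SVP. The group sits on C4. The question starts at C3-C4, the bond that forms at that atom. The two members are about the same in the mean share of their change in bond order that the two forming and breaking bonds have made and the share of its change in bond order that C3-C4 has made, all at the transition state.

Then take O8-C6, the carbon-oxygen bond that breaks. For this bond, the share of its change in bond order that O8-C6 has made at the transition state of the ethoxy member, 68%, is larger than that at the transition state of the cyanomethyl member, 59%. Bond against bond within each member, at the transition state of the cyanomethyl member, O8-C6 is further along than C3-C4, and at the transition state of the ethoxy member, C3-C4 is less advanced than O8-C6.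

As for how evenly the bonds change, the synchronicity at the transition state of the ethoxy member, 0.56, is smaller than that at the transition state of the cyanomethyl member, 0.68. Along the path, the transition state is central in both members. At the end of the step, the reaction energy in electronic energy between the separate, relaxed molecules of the two sides at ωB97M-V/def2-TZVP//B3LYP-D3(BJ)/def2-SVP in the gas phase for the cyanomethyl member, -18.1 kcal/mol, is lower than that for the ethoxy member, -12.7 kcal/mol.

Last comes the pair of barriers from the level that supplied the geometries: the barrier in electronic energy above the reactant at its lowest located minimum at B3LYP-D3(BJ)/def2-SVP in the gas phase for the cyanomethyl member, 32.0 kcal/mol, is higher than that for the ethoxy member, 29.8 kcal/mol.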